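`C[CH3:7].[H]/N=[C:2](\C)[N+:4](=O)[O-]`

Which of the bonds C2-C7, N4-H7, C7-H7 and N4-C2 are made and which are broken in `C[CH3:7].[H]/N=[C:2](\C)[N+:4](=O)[O-]>>[H]/N=[C:2](\C)[CH2:7]C.O=[NH+:4][O-]`? In this step, as in every member of its class, a carbon-carbon bond forms, a hydrogen-nitrogen bond forms, a carbon-hydrogen bond breaks and a carbon-nitrogen bond breaks; the members are steps that start from two molecules, all from a public data set and recomputed here. In the steps of one class the same bonds change and the same ones share an atom; the members have at most 10 non-hydrogen atoms.

What are the two molecules? The one on the left is ethane, two methyl groups joined by a carbon-carbon bond; C7 is one of its two carbons, and H7 is one of the three hydrogens on C7. The partner is built around C2, which carries a methyl group, a double bond to a nitrogen bearing one hydrogen, and a nitro group attached through N4. As drawn, N4 has a formal positive charge and two oxygens, one joined by a double bond and the other with a formal negative charge.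

Where do the changes fall? At C2, the new bond C2-C7 forms and N4-C2 breaks. At H7, C7-H7 breaks and the new bond N4-H7 forms. At the saddle point, the reacting atoms C2, C7, H7 and N4 form a ring of four atoms.

What is new in the products? C2 now bears an ethyl group, attached through C7, where the nitro group stood. C7 bears C2 where it bore H7. N4 now bears the former H7 where it bore C2.

The two barriers told here count from the separated molecules; in this class two molecules meet at the saddle point; all at B3LYP-D3(BJ)/def2-SVP, geometries and harmonic frequencies too, as ideal gases at 298.15 K and 1 atm each. Three terms lead from the electronic barrier to the free energy of activation: zero-point energy, thermal enthalpy, and minus the temperature times the entropy, each as a change. This step's barrier: 67.2 kcal/mol in electronic energy, 74.0 kcal/mol in free energy; the correction is +6.8 kcal/mol. Two molecules become one unit at the saddle point, so free motion turns into vibration: the entropy term alone comes to +9.5 kcal/mol. +9.7 kcal/mol is the median correction over 130 of the class's steps, and +8.3 kcal/mol to +11.2 kcal/mol holds four in five of them; the step told here lies under that range. On a further step of the class add 9.7 kcal/mol to the electronic barrier and keep a margin of 1.5 kcal/mol: that held in at least four of five counted steps. For this step the sum is 76.9 kcal/mol, the computed barrier 74.0 kcal/mol: a gap of 2.9 kcal/mol, outside the margin.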